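As drawn, `[H]/N=[C:2](\[O:7]C)[CH:4](C)[C:6]#C>>C[CH:4]=[C:2]=N.C#[C:6][O:7]C` has on C2 a methoxy group joined through O7 and a double bond to an imine nitrogen with its hydrogen, and on the neighbouring C4 a hydrogen, a methyl group and an ethynyl group joined through C6. What changes in this step is this: a carbon-oxygen bond forms, a carbon-carbon bond breaks, a carbon-oxygen bond breaks and a carbon-carbon single bond becomes a double bond; the class of this step holds steps that start from one molecule, taken from two public data sets and computed anew, that share one pattern of such changes with it. Membership goes by the changing bonds and by which of them share an atom, not by what else the molecule bears; the largest member has 10 non-hydrogen atoms.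

The reactant is one open-chain molecule, a methyl imidate carrying a terminal alkyne on C4. C6 is the inner alkyne carbon, and O7 links C2 to the methyl of the methoxy group. O7 moves from C2 to C6: the O7-C6 bond forms and the C2-O7 bond breaks. The C4-C6 bond breaks, which detaches the alkyne carbons from C4, and C4-C2 rises to a double bond. At the saddle point C2, O7, C6 and C4 make up a ring of four reacting atoms. One molecule becomes two. `C[CH:4]=[C:2]=N` is a ketenimine: C2 now bears double bonds to C4 and to the nitrogen, and C4 bears its methyl group and a hydrogen. `C#[C:6][O:7]C` is methoxyacetylene: C6 now bears O7 and a triple bond to the terminal carbon, and O7 bears C6 and the methyl group.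

Barriers from the minimum at the reactant end of the path, in electronic energy, in the gas phase, on geometries optimised at B3LYP-D3(BJ)/def2-SVP. This step's barrier is 82.4 kcal/mol at B3LYP-D3(BJ)/def2-SVP and 86.9 kcal/mol at ωB97M-V/def2-TZVP: it moves by +4.5 kcal/mol. In its class, 343 steps computed alike, the same change comes to +3.6 kcal/mol in the median and to between +0.9 kcal/mol and +6.6 kcal/mol in eight of ten: this step lies inside that span. The barrier at ωB97M-V/def2-TZVP of a next step computed alike is estimated by its barrier at B3LYP-D3(BJ)/def2-SVP with the class's median added, give or take 3.0 kcal/mol: in the class itself that held for eight of ten or more of the steps. With nothing added this step's barriers at B3LYP-D3(BJ)/def2-SVP and at ωB97M-V/def2-TZVP lie 4.5 kcal/mol apart; the class's median added gives a sum of 86.0 kcal/mol, 0.9 kcal/mol away: within the allowance. This step is one of the 343 steps counted.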